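The forecaster could see the drawn structures, the labels on the reacting atoms and the bonds that change. No energy, no length and no bond order from the calculation was in front of it. The starting material is `[CH3:3][C@@H:4]1[C:1](=[O:9])[NH:2][CH2:10]1`, a four-membered ring made of C1, N2, C10 and C4, with the carbonyl oxygen O9 on C1 and a methyl group, C3, on C4. The product is drawn as `[OH:9][C:1]([NH:2][CH2-:10])=[CH:4][CH2+:3]`, an open chain. To get there, O9-H3 forms, C3-H3 breaks and the ring bond C4-C10 breaks. As drawn, C3 ends up as a methylene with a positive formal charge, and C10 as a methylene with a negative formal charge that hangs on N2 alone. The reacting atoms make a ring of seven in the transition state.

From these drawings the forecaster reasoned that separated charges with nothing around them would be very costly. It thought that opening the small ring and putting a hydrogen on oxygen should pay back only a small part of that cost. The product was therefore expected to lie a long way above the lactam. The forecaster argued, mistakenly, that nothing in the structure would steady either charged methylene, and it expected the barrier to be very high for that reason; in fact the positive C3 is allylic and is steadied by conjugation with the lone pairs of N2 and O9. Because the product should be so high, the forecaster held that the transition state would look like the product. It expected C4-C10 to be stretched a good deal already, and it expected H3 to stand only a little further from O9 than in a finished hydroxyl group.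

Now the geometry of the saddle point. The ring bond starts with C4-C10 measuring 1.56 Å at the reactant end of the path, and the methyl hydrogen with C3-H3 measuring 1.10 Å. At the top the calculation gives 1.04 Å for O9-H3 and 2.05 Å for C3-H3 and 1.96 Å for C4-C10 at the transition state. The finished hydroxyl group has O9-H3 measuring 0.97 Å at the product end of the path.

How far has each bond gone? For what comes next, bond orders are Wiberg bond orders in the IAO basis and charges are IAO charges, at B3LYP-D3(BJ)/def2-SVP. According to the calculation, O9-H3 has made 78% of its change in bond order at the transition state, and C3-H3 has made 84% of its change in bond order. For the ring bond, C4-C10 has made 42% of its change in bond order. On the sequence of events, along the path C3-H3 and O9-H3 change together, and along the path C4-C10 lags behind C3-H3. As a whole, the path runs in one stage.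

The charges can be asked about too, given how the product is drawn. For the methyl carbon the calculation gives C3 with a charge of -0.38 e at the reactant end of the path and C3 with a charge of -0.59 e at the transition state. For the ring methylene it gives C10 with a charge of -0.13 e at the reactant end of the path and C10 with a charge of -0.30 e at the transition state.

That leaves the energies. Here the level is ωB97M-V/def2-TZVP//B3LYP-D3(BJ)/def2-SVP in the gas phase and the energies are given in electronic energy, unless something else is named; a barrier is counted from the minimum at the reactant end of the path. The calculation puts the product at a reaction energy of 60.8 kcal/mol in electronic energy between the minima at the two ends of the path at ωB97M-V/def2-TZVP//B3LYP-D3(BJ)/def2-SVP in the gas phase. For the climb, the same saddle point gives a barrier in electronic energy above the minimum at the reactant end of the path in the gas phase of 86.7 kcal/mol at B3LYP-D3(BJ)/def2-SVP, 87.0 kcal/mol at M06-2X/def2-TZVP and 88.3 kcal/mol at ωB97M-V/def2-TZVP.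

The guesses can now be taken one by one. On the height of the climb, the blind forecast of 85.0 kcal/mol for the barrier in electronic energy above the minimum at the reactant end of the path at ωB97M-V/def2-TZVP//B3LYP-D3(BJ)/def2-SVP in the gas phase came out 3.3 kcal/mol too low. On the place of the saddle point along the path, the blind forecast that the transition state would be late holds: the transition state is late. On the new bond to oxygen, the blind forecast of 1.10 Å for O9-H3 at the transition state came out 0.06 Å too long, which counts as a hit. On the ring bond, the forecast of 2.25 Å for C4-C10 came out 0.29 Å too long.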